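Shown `C[SiH:1](C)[CH2:4][C:3](c1ncco1)=[O:2]>>C[SiH:1](C)[O:2][C:3](c1ncco1)=[CH2:4]`, the forecaster thought at once of the silicon on the carbon beside the ketone passing over to the carbonyl oxygen. The step drawn here, read from left to right, is a 1,3-shift of a silyl group from carbon to oxygen. The drawing fixes the changes at the reacting atoms: Si1-C4 breaks, Si1-O2 forms, C3-O2 drops to a single bond and C4-C3 rises to a double bond. Si1 carries two methyl groups and a hydrogen besides, and C3 carries the oxazole ring through its carbon between nitrogen and oxygen.

The forecaster pictured a single cyclic transition state with Si1 bonded in part to both C4 and O2. Silicon would then be five-coordinate for a moment. The forecaster mistakenly pictured O2 in one apical site at silicon and C4 in the other; as both are bonded to C3, they can take only neighbouring sites, not opposite ones. The forecaster reasoned that the two methyl groups and the hydrogen would leave the silicon electrophilic and open to attack, which would help O2 to approach. The forecaster judged the oxazole ring to be an electron-poor group that would draw density from the carbonyl. That pull should make O2 a somewhat weaker nucleophile toward silicon, but it should also polarise the carbonyl and let the carbon-oxygen bond order fall as the carbon-carbon double bond builds. Conjugation of the ring with the developing enol ether should help as well. The forecaster concluded that the main cost of the barrier would be the geometry of the cyclic arrangement. It expected Si1-C4 to be stretched past its normal length at the transition state, and it expected Si1-O2 to be already substantially formed. The forecaster reasoned that bond making and bond breaking should be about equally advanced. The carbonyl and the new double bond should each be partial, so the transition state should be central.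

The height of the climb comes next. Barriers are counted from the minimum at the reactant end of the path; unless something else is named they are given in free energy (harmonic, 1 M), in the gas phase, at ωB97M-V/def2-TZVP//B3LYP-D3(BJ)/def2-SVP. Across the whole step the calculation finds a reaction energy of -8.5 kcal/mol in free energy (harmonic, 1 M) between the minima at the two ends of the path at ωB97M-V/def2-TZVP//B3LYP-D3(BJ)/def2-SVP in the gas phase. For the climb itself it gives a barrier of 33.1 kcal/mol in free energy (harmonic, 1 M) above the minimum at the reactant end of the path at ωB97M-V/def2-TZVP//B3LYP-D3(BJ)/def2-SVP in the gas phase. The blind forecast of 31.0 kcal/mol for the barrier in free energy (harmonic, 1 M) above the minimum at the reactant end of the path at ωB97M-V/def2-TZVP//B3LYP-D3(BJ)/def2-SVP in the gas phase was 2.1 kcal/mol too low.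

The geometry starts with the departing bond, which has an Si1-C4 distance of 1.92 Å at the reactant end of the path. The optimised saddle point has an Si1-C4 distance of 2.29 Å at the transition state. The forecast of 2.30 Å for Si1-C4 was 0.01 Å too long, which counts as a hit. On the oxygen side, the same structure has an Si1-O2 distance of 1.98 Å. The forecast of 2.05 Å for Si1-O2 was 0.07 Å too long, which counts as a hit. The product end of the path has an Si1-O2 distance of 1.70 Å at the product end of the path.

The saddle point carries a single imaginary frequency of 435i cm-1. Of the stretching of the two forming and breaking bonds in the imaginary mode, Si1-C4 makes up 69%. The path runs in one stage. Bond orders are Wiberg bond orders in the IAO basis and charges are IAO charges, at B3LYP-D3(BJ)/def2-SVP. The two bonds at silicon have an Si1-O2 bond order of 0.41 at the transition state and an Si1-C4 bond order of 0.38. The carbon frame and the oxygen show a C4-C3 bond order of 1.36 and a C3-O2 bond order of 1.35. Measured between the two ends of the path, Si1-O2 has covered 54% of the way to its product bond order. Si1-C4 has covered 55% of the way to its product bond order. The blind forecast that the transition state would be central holds: this is a central transition state.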